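A: We take the first reaction, `C[N:6](C)[NH:7][CH2:11][C:9](=O)O>>[NH:7]=[CH2:11].C[N:6](C)[C:9](=O)O`, and the second reaction, `[H]/[N:1]=[C:14](/[N:2]=[CH:15]\[NH2:10])[C:3](C)=N>>[H]/N=[CH:3]\C.[H]/[N:10]=[CH:15]/[N:2]=[C:14]=[NH:1]`.

B: Start with N7 and name what hangs on it.

A: N7 is a nitrogen with one hydrogen and two neighbours. One neighbour is N6, which carries two methyl groups and so makes a dimethylamino group. The other is the methylene carbon C11, and C11 is bonded to C9, the carbon of a carboxylic acid group. The molecule is an open chain: dimethylamino nitrogen, then N7, then the methylene group, then the acid. It holds eight heavy atoms, two of them nitrogen and two oxygen.

B: On the right I count two molecules. Name the one that holds N7.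

A: N7 and C11 leave as methanimine: C11 keeps its two hydrogens, N7 keeps its one, and a double bond joins the two atoms. The other molecule holds N6 and C9. It is dimethylcarbamic acid, with the dimethylamino group sitting directly on the carboxyl carbon. At the end there is a carbon-nitrogen double bond and a carbon-nitrogen single bond to the carboxyl carbon, and neither stands in the drawing on the left.

B: Then list the changes around C9.

A: Two bonds break, N6-N7 and C11-C9. One new bond forms, N6-C9. C11-N7 rises to a double bond. The methyl groups stay on N6, and both oxygens stay on C9.

B: The dimethylamino group leaves N7 and lands on C9, while the methylene carbon parts from C9.

A: N6, N7, C11 and C9 form a ring of four atoms at the transition state, and every side of that ring is a bond that changes.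

B: The hydrogens on C11 and the acid hydrogen stay where they are.

A: The level is ωB97M-V/def2-TZVP on geometries from B3LYP-D3(BJ)/def2-SVP in the gas phase throughout; each barrier is counted from the minimum at the reactant end of the path.

B: Count the bonds to hydrogen on the left: six on the methyl groups of N6, one on N7, two on C11, one on the acid oxygen.

A: A frequency calculation at B3LYP-D3(BJ)/def2-SVP gives the zero-point and thermal terms; the temperature is 298.15 K. The first reaction's barrier in kcal/mol: electronic energy 66.4; with zero-point energy 64.1; enthalpy 63.9; free energy (harmonic, 1 atm) 65.7; free energy (low modes after Grimme, 1 M) 64.8.

B: Now the second reaction, and begin at C14.

A: C14 is the hub of the molecule, with three neighbours. N1 is an imine nitrogen with one hydrogen, double-bonded to C14. N2 is singly bonded to C14. The third neighbour is C3, which bears a methyl group and an imine group of its own, a nitrogen with one hydrogen that carries no label. N2 is double-bonded to C15. C15 has one hydrogen and bears N10, an amino group with two hydrogens, one of them H10. Here too the molecule is an open chain with branches, and here too it holds eight heavy atoms, four of them nitrogen.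

B: That makes an amidine unit from N2 through C15 to N10, hung on C14. Name the two molecules on the right.

A: C3 leaves with its methyl group and its imine group, and with H10 now on it; that molecule is ethanimine. The other molecule holds N10, C15, N2, C14 and N1 in one open chain. N10 carries one hydrogen and a double bond to C15, C15 is singly bonded to N2, and N2, C14 and N1 make a carbodiimide unit, with two double bonds at C14.

B: List the changes at H10 and at C3.

A: Two bonds break, N10-H10 and C14-C3. One new bond forms, C3-H10. Along the chain the double bonds shift: N10-C15 rises to a double bond, C15-N2 drops to a single bond, and C14-N2 rises to a double bond.

B: H10 travels from the amino end of the chain to C3, the carbon that is leaving.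

A: Six of the named atoms, H10, N10, C15, N2, C14 and C3, form a ring at the transition state, and N1 stands outside it.

B: Count the bonds to hydrogen on the left: one on N1, one on C15, two on N10, three on the methyl group, one on the imine nitrogen at C3.

A: The barrier of the second reaction, kind by kind, in kcal/mol: 65.5 (electronic energy), 60.4 (with zero-point energy), 60.4 (enthalpy), 60.5 (free energy, harmonic, 1 atm), 60.3 (free energy, low modes after Grimme, 1 M).

B: Each drawing has one molecule on the left and two on the right.

A: From 1 atm to 1 M neither free-energy barrier moves: in each reaction one species becomes one saddle point. The low modes' treatment after Grimme moves the first reaction's barrier by -0.9 and the second's by -0.2 kcal/mol in the last step, apart from the standard state.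

B: Set the two drawings beside each other and stay with the atoms of the chains.

A: Both reactions break one carbon-carbon bond, and both send off a small imine as one of the two products. The first reaction also breaks a nitrogen-nitrogen bond and carries a whole dimethylamino group to a new carbon. The second reaction carries one hydrogen to a new carbon and shifts double bonds along a chain of carbon and nitrogen. The split differs as well: two heavy atoms leave with six behind in the first reaction, three with five behind in the second. The ring at the transition state has four atoms in the first reaction and six in the second.

B: The carboxyl group belongs to the first reaction alone, and the carbodiimide unit to the second alone.

A: One or more of the bonds that form or break in the second reaction end at a hydrogen atom, in the first reaction none does; both start from one molecule and end as more than one; the two are paired because their electronic barriers lie within 5.0 kcal/mol, their heavy atoms within three, they share no molecule and are not of one class. The two barriers, within 1.0 kcal/mol of each other in electronic energy, lie 4.5 kcal/mol apart in free energy (low modes after Grimme, 1 M), the first reaction's the higher. Zero-point energy changes the first reaction's barrier less the second's by +2.8, the step to enthalpy by -0.2, the step to free energy by +1.7 and the last step by -0.7 kcal/mol: +3.6 kcal/mol in all, from +0.9 kcal/mol in electronic energy to +4.5 kcal/mol in free energy (low modes after Grimme, 1 M); a plus raises the first reaction's barrier against the second's. No other step moves the gap as far as zero-point energy does; among pairs of this kind (a hydrogen at the changing bonds in one reaction alone; both from one molecule to more than one) drawn as this one is, computed alike, in which one step leads at all, it is that step in 81 of every 100; the parts of zero-point energy and of the last step have opposite signs. With zero-point energy the second reaction's barrier changes by -5.1 and the first reaction's by -2.3 kcal/mol: the lower step, by 2.8 kcal/mol, is the second reaction's.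

B: N10-H10 sits in the amino group at the end of the chain that runs from C14 through N2 and C15.

A: The first reaction has ten modes above 2,500 cm-1 in the reactant and ten at the saddle point; the second has eight and seven; in both the first count equals the number of bonds to hydrogen atoms; in the second reaction one bond to hydrogen breaks, N10-H10, and one such mode is missing at the saddle point; in the first reaction none breaks and none is missing.

B: Take the stretches of the bonds to hydrogen, methyl groups included, in both drawings, then everything else.

A: The modes above 2,500 cm-1 move the first reaction's barrier by +0.7 and the second's by -5.0 kcal/mol: the second reaction's part is the lower by 5.7 kcal/mol; all other modes together move the first's by -3.0 and the second's by -0.1 kcal/mol.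

B: H10 stands at a bond that forms and at a bond that breaks in the second reaction.

A: For our pair, as in 82 of 100 pairs of this kind, the reaction with a hydrogen among the atoms whose bonds form or break has the lower zero-point step; this share is counted over all pairs of the kind, and asks only which zero-point step is the lower. Stretches of bonds to hydrogen make up the modes above 2,500 cm-1; the second reaction's saddle point has one such stretch fewer than the reactant, that of the bond to hydrogen that breaks, and that stretch's zero-point energy comes off the barrier; of the 5.7 kcal/mol that the modes above 2,500 cm-1 put between the two zero-point steps, all other modes together take back 2.9 kcal/mol.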